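`CC[N+:4]([B-:2](Cl)(Cl)[CH2:7][CH:9]=[CH2:5])=[CH2:6]`

Boron B2 carries two chlorine atoms and an allyl group attached through C7, and it is bonded to N4. N4 bears an ethyl group and a double bond to the methylene carbon C6. The other end of the allyl group is the methylene carbon C5, joined to C9 by a double bond. The step as drawn is `CC[N+:4]([B-:2](Cl)(Cl)[CH2:7][CH:9]=[CH2:5])=[CH2:6]>>CC[N:4]([B:2](Cl)Cl)[CH2:6][CH2:5][CH:9]=[CH2:7]`. As drawn, from left to right, this step is a transfer of the allyl group from boron to the imine carbon within the adduct of an allylborane with an imine, over a ring of six, giving an aminoborane.

The structures fix the changes: C5-C6 forms and C7-B2 breaks. In the same step, C9-C7 rises to a double bond, while C5-C9 and N4-C6 each drop to a single bond. The formal charges on N4 and B2 are gone in the product. The atoms C5, C6, N4, B2, C7 and C9 make up the ring of the reacting atoms. For what comes next, the bond orders are of Wiberg's kind, in the IAO basis and the charges are IAO charges, at B3LYP-D3(BJ)/def2-SVP.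

Which of the two bonds changes first, how long are they at the saddle point, and how far has each come? The optimised saddle point, a chair, has a single imaginary frequency of 439i cm-1 and 2.01 Å for C5-C6 and 1.80 Å for C7-B2 at the transition state. Set beside these stand C7-B2 measuring 1.64 Å at the reactant end of the path and C5-C6 measuring 1.54 Å at the product end of the path. In bond orders, the calculation finds a C5-C6 bond order of 0.49 at the transition state and a C7-B2 bond order of 0.64. C5-C6 stands at 48% of its change in bond order, and C7-B2 stands at 28% of its change in bond order. Along the path C5-C6 changes before C7-B2. Across the two, the two forming and breaking bonds have made 38% of their change in bond order on average at the transition state. This is an early transition state.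

Which way does charge move on the two carbons of the new bond? The calculation sets a charge of -0.05 e on C6 at the reactant end of the path against a charge of -0.10 e on C6 at the transition state. At the allyl end, the pair is a charge of -0.33 e on C5 at the reactant end of the path and a charge of -0.29 e on C5 at the transition state.

Does an intermediate interrupt the path? The path has a single stage.

How high is the climb, and where does the step end? Unless something else is named, an energy here is an electronic energy at ωB97M-V/def2-TZVP on geometries from B3LYP-D3(BJ)/def2-SVP in the gas phase and a barrier is counted from the minimum at the reactant end of the path. The climb comes out as a 9.3 kcal/mol barrier in electronic energy above the minimum at the reactant end of the path at ωB97M-V/def2-TZVP//B3LYP-D3(BJ)/def2-SVP in the gas phase. The aminoborane `C=CCCN(CC)B(Cl)Cl` closes the step, with a -20.2 kcal/mol reaction energy in electronic energy between the minima at the two ends of the path at ωB97M-V/def2-TZVP//B3LYP-D3(BJ)/def2-SVP in the gas phase.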